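Start at the reactant end, with every bond as drawn on the left. The reaction: `C[C:8](C)=[S+:7][O-:2].N#Cc1cccc([C:5]#[CH:9])c1>>C[C:8]1(C)[S:7][O:2][CH:9]=[C:5]1c1cccc(C#N)c1`. The step drawn here, read from left to right, is a 1,3-dipolar cycloaddition of a sulfine (a thiocarbonyl oxide) to an alkyne.

Go through the left side atom by atom. In `C[C:8](C)=[S+:7][O-:2]`, C8 carries two methyl groups and a double bond to S7. S7 has the formal plus charge and a single bond to O2, and O2 has the formal minus charge. The partner is `[CH:9]#[C:5]c1cccc(C#N)c1`, a benzene ring with a cyano group and, meta to it, the alkyne. C5 is the alkyne carbon bonded to the ring, and C9 is the terminal alkyne carbon, the one with the hydrogen.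

Now the right side. The product `C[C:8]1(C)[S:7][O:2][CH:9]=[C:5]1c1cccc(C#N)c1` holds a ring of five atoms, running C8, S7, O2, C9, C5 and back to C8. The two methyl groups stay on C8, and the aryl group stays on C5. Two bonds form, C8-C5 and O2-C9. C8-S7 drops to a single bond. C5-C9 is drawn triple on the left and double on the right. The formal charges on S7 and O2 are gone from the drawing of the product.

Conventions for these notes: what follows is electronic energy at B3LYP-D3(BJ)/def2-SVP in the gas phase wherever nothing else is named, with each barrier counted from the complex of the two partners. Also, the charges are IAO charges and the bond orders are of Wiberg's kind, in the IAO basis.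

How far apart are C8 and C5, and O2 and C9, near the start of the stretch? 2% into the stretch of the path in which the bonds change, the electronic energy at B3LYP-D3(BJ)/def2-SVP in the gas phase stands at 9.8 kcal/mol above the complex of the two partners; C8-C5 is 2.85 Å long (bond order 0.04), O2-C9 is 2.34 Å long (0.09).

Where along the stretch does the transition state for C8-C5 and O2-C9 lie? The transition state lies at 35% of the stretch of the path in which the bonds change. Judged by how far the bond changes have come, the transition state is early.

How high does the energy stand once C8-C5 and O2-C9 have reached that transition state? The calculation finds a barrier of 20.3 kcal/mol in electronic energy above the complex of the two partners at B3LYP-D3(BJ)/def2-SVP in the gas phase. Right beside it stands a barrier of 29.3 kcal/mol in electronic energy above the complex of the two partners at ωB97M-V/def2-TZVP//B3LYP-D3(BJ)/def2-SVP in the gas phase.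

Now look at C8-C5 and O2-C9 at the transition state itself. 35% into the stretch of the path in which the bonds change, the electronic energy at B3LYP-D3(BJ)/def2-SVP in the gas phase stands at 20.3 kcal/mol above the complex of the two partners; C8-C5 is 2.52 Å long (bond order 0.23), O2-C9 is 1.87 Å long (0.45). The point at 35% of that stretch is not the path's end: its energy stands 68.4 kcal/mol above the minimum at the product end of the path. The calculation gives a -48.1 kcal/mol reaction energy in electronic energy between the minima at the two ends of the path at B3LYP-D3(BJ)/def2-SVP in the gas phase.

Do C8-C5 and O2-C9 change together or one after the other? C8-C5 reaches half of its change at 56% of the stretch of the path in which the bonds change, and O2-C9 reaches half of its change at 41% of that stretch. The path runs in one stage. Oxidised sulfur needs a larger basis than def2-SVP. On the same geometries the more reliable ωB97M-V/def2-TZVP gives this step a reaction energy of -39.5 kcal/mol.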